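`[CH2:9]=[O+:5][O-:7].c1ccc(C[CH:3]=[CH2:8])cc1>>c1ccc(C[CH:3]2[CH2:9][O:5][O:7][CH2:8]2)cc1`

`[CH2:9]=[O+:5][O-:7].N#Cc1ccc([CH:3]=[CH2:8])cc1>>N#Cc1ccc([CH:3]2[CH2:9][O:5][O:7][CH2:8]2)cc1`

The two reactions shown share their class: either one, taken from left to right as drawn, is a 1,3-dipolar cycloaddition of a carbonyl oxide to an alkene.

Both reactions start from the same carbonyl oxide, in which C9 is double-bonded to O5 and O5 is single-bonded to O7, with a formal plus charge on O5 and a formal minus charge on O7. Its partner on the left-hand side of each reaction is an alkene with a double bond between C3 and the methylene end C8. Each right-hand side is one uncharged molecule with a five-membered ring, and that ring runs C3, C9, O5, O7, C8 and back to C3. Two new bonds stand there in both reactions: C9-C3 and O7-C8. C9-O5 drops to a single bond, and C3-C8 drops to a single bond. The group on C3 is what differs. In the benzyl member it is a benzyl group, with a methylene carbon between C3 and the phenyl ring. In the 4-cyanophenyl member, a benzene ring is bonded to C3 directly, and the cyano group sits further off, at the para position of that ring. On both sides of each reaction, the group stands on C3, an atom whose bonds change, and on the right-hand side C3 is a ring carbon.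

The same structures, optimised at B3LYP-D3(BJ)/def2-SVP, are used for both kinds of energy, and the harmonic frequencies come from that level; a difference of 1.0 kcal/mol or less is too close to call; above that, the lower reaction energy is the more negative or less positive one; the level B3LYP-D3(BJ)/def2-SVP and the gas phase are common to the four reaction energies; one definition serves both members: right-hand side less left-hand side, taken between the separate, relaxed molecules of the two sides; in the free energies the temperature is 298.15 K and each molecule is an ideal gas at 1 atm; both reactions join two molecules into one; the entropy lost with the free motion of two molecules enters only the free energy, with a plus sign. In electronic energy, -67.5 kcal/mol is computed as the reaction energy of the benzyl member, -64.3 kcal/mol as that of the 4-cyanophenyl member, so that the benzyl member lies 3.2 kcal/mol lower. The benzyl member has a reaction energy of -49.3 kcal/mol in free energy, the 4-cyanophenyl member one of -46.1 kcal/mol; the benzyl member's reaction energy is the lower of the two, by 3.2 kcal/mol. Subtracting the benzyl member's reaction energy from the 4-cyanophenyl member's gives the energy of a formal exchange: the 4-cyanophenyl member's reaction forwards, the benzyl member's backwards. The shifts from electronic energy to free energy are +18.2 kcal/mol (the benzyl member) and +18.2 kcal/mol (the 4-cyanophenyl member): the difference stays at +3.2 kcal/mol, the same to the tenth. The count for this class covers 196 pairs built from 175 reactions: the median sizes are 17.9 kcal/mol for the shift of a reaction energy and 0.4 kcal/mol for the change of a difference; in eight pairs out of ten the change stays at 0.8 kcal/mol or less; of 136 pairs with a lower member in electronic energy, that member is still the lower in free energy in 121, the other one in none, and the call is too close in 15; that count includes this pair. In the case of one more pair from this class, carry the difference in electronic energy over unchanged; eight times out of ten the difference in free energy lies within 0.8 kcal/mol of that; the lower member stays the lower in 121 of 136 pairs that can be ranked; one reaction energy alone shifts by 17.9 kcal/mol in the median, at least double the 0.4 kcal/mol of a difference; agreement between the two settings is counted; the accuracy of the harmonic treatment is a separate matter. In this pair the difference is the same to the tenth at both settings, within the rule's 0.8 kcal/mol; the benzyl member stays the lower member, in electronic energy and in free energy.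

How often such an estimate holds was counted on some computed cases of the class; for further cases it may hold less often.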